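Take the step as drawn, and see which groups sit on the reacting atoms: `C#CO[CH:3](N)[OH:9]>>C#CO[C:3](N)=[O:9].[H][H]`. A hydrogen-hydrogen bond forms, a carbon-hydrogen bond breaks, a hydrogen-oxygen bond breaks and a carbon-oxygen single bond becomes a double bond: this pattern the step shares with the other members of its class, steps that start from one molecule, all from two public data sets, all recomputed alike. Membership goes by the changing bonds and by which of them share an atom, not by what else the molecule bears; the largest member has 9 non-hydrogen atoms.

What is the reactant? It is one small molecule built round C3, a carbon with four neighbours. You find on it the hydrogen H3, the hydroxyl oxygen O9, an amino group, and an ethynyloxy oxygen, which links C3 to a terminal carbon-carbon triple bond. And O9? It bears C3 and the hydrogen H9, and nothing else. Where do the two hydrogens of the step sit, then? On neighbouring atoms: H3 on C3 and H9 on O9, with C3 and O9 bonded to each other. Which bonds change between these named atoms? C3-H3 breaks, O9-H9 breaks, H9-H3 forms and C3-O9 rises to a double bond. At the saddle point C3, H3, H9 and O9 form a ring of four atoms. And what is new on the product side? You now have a carbamate: C3 bears a double bond to O9 along with its amino group and ethynyloxy oxygen, O9 bears no hydrogen, and H3 and H9 make up a hydrogen molecule of their own.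

Barriers from the minimum at the reactant end of the path, in electronic energy, in the gas phase, on geometries optimised at B3LYP-D3(BJ)/def2-SVP. At B3LYP-D3(BJ)/def2-SVP this step's barrier is 72.8 kcal/mol, at ωB97M-V/def2-TZVP 77.4 kcal/mol: a move by +4.6 kcal/mol. The class's own record, 106 steps computed alike: a median move of +2.6 kcal/mol, eight of ten from +1.9 kcal/mol to +5.4 kcal/mol: this step lies inside that span. The class's median move, +2.6 kcal/mol, is smaller than the allowance, so it is the allowance that counts; the barrier at ωB97M-V/def2-TZVP of a next step computed alike is estimated by its barrier at B3LYP-D3(BJ)/def2-SVP with the class's median added, give or take 2.8 kcal/mol: of the steps counted, eight of ten or more bear that out. This step's own two misses: 4.6 kcal/mol with nothing added, 2.0 kcal/mol with the median added (75.4 kcal/mol against 77.4 kcal/mol); the second is within the allowance. This step is one of the 106 steps counted.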